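How high is the barrier for `CCC/C(C)=[C:5]1/[CH2:8][C:2](=O)[O:4]1>>CCCC(C)=[C:5]=[O:4].O=[C:2]=[CH2:8]`, and what does its transition state look like?

Let us begin with what the forecaster had in front of it: the structures, the bonds that change, the level, the medium and the question. It had no number from the calculation: no energy, no length, no bond order.

Read the drawing along with it. The ring on the left is four-membered. Going round it you meet C5, then the methylene carbon C8, then the carbonyl carbon C2, then the ring oxygen O4, which closes back onto C5. C5 also carries an exocyclic double bond to a carbon bearing a methyl group and a propyl chain. Two bonds break, C8-C5 and C2-O4. On the right, C5 stays bound to O4 and to that alkene carbon, and C8 stays bound to C2. So O4-C5 rises to a double bond, C8-C2 rises to a double bond, and the ring falls apart into two molecules.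

The step drawn here, read from left to right, is a [2+2] cycloreversion of a 4-alkylidene beta-lactone to two ketenes.

What can be reasoned from that alone? The forecaster reasoned that two sigma bonds would be traded for two pi bonds of cumulated systems. It judged that the step would run uphill. The forecaster thought that a four-center path with little orbital help would be costly, and it guessed a barrier on those grounds of its own.

For the two ring bonds a clear difference was expected. The forecaster reasoned that C2-O4 would be the polar, weaker bond. The forecaster mistakenly supposed that the exocyclic alkene should carry positive character developing at C5, and that the carbonyl at C2 should take up negative charge on O4; polar cleavage of C2-O4 instead leaves C2 positive, and it is the alkene that takes up negative charge from O4, as in an enolate. On the forecaster's reasoning, C2-O4 should then stretch ahead of C8-C5. The forecaster argued that C8-C5 would lag because C8 was a plain methylene with no comparable stabilization.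

The forecaster reasoned that the products would lie well above the reactant, and it concluded that the transition state would resemble them more than the ring. The forecaster pictured the leading bond nearly gone and the lagging bond already well extended. The forecaster guessed a distance for each of the two ring bonds, and it concluded that the transition state would be late.

Now to the calculation, one question at a time. What follows is electronic energy at ωB97X-D/def2-TZVP on geometries from B3LYP-D3(BJ)/def2-SVP in the gas phase wherever nothing else is named, with each barrier counted from the minimum at the reactant end of the path. The two ends of the path come first, with a reaction energy in electronic energy between the minima at the two ends of the path at ωB97X-D/def2-TZVP//B3LYP-D3(BJ)/def2-SVP in the gas phase that comes to 28.3 kcal/mol. Between those two ends lies the transition state, and the calculation gives a barrier in electronic energy above the minimum at the reactant end of the path at ωB97X-D/def2-TZVP//B3LYP-D3(BJ)/def2-SVP in the gas phase that comes to 54.4 kcal/mol. The blind forecast of 47.0 kcal/mol for the barrier in electronic energy above the minimum at the reactant end of the path at ωB97X-D/def2-TZVP//B3LYP-D3(BJ)/def2-SVP in the gas phase came out 7.4 kcal/mol too low.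

Take the carbon-carbon bond of the ring next. The optimised structures have C8-C5 measuring 1.51 Å at the reactant end of the path and C8-C5 measuring 1.63 Å at the transition state. The forecast of 2.00 Å for C8-C5 came out 0.37 Å too long.

The carbon-oxygen bond of the ring is the other distance to check. Here the path has C2-O4 measuring 1.39 Å at the reactant end of the path and C2-O4 measuring 2.47 Å at the transition state. The forecast of 2.25 Å for C2-O4 came out 0.22 Å too short.

Distances alone leave open how far each bond has come, and for that we need bond orders. Bond orders are Wiberg bond orders in the IAO basis and charges are IAO charges, at B3LYP-D3(BJ)/def2-SVP. The structure at the top of the climb carries a C8-C5 bond order of 0.74 at the transition state and a C2-O4 bond order of 0.15. The other two bonds of the ring carry a C8-C2 bond order of 1.20 and an O4-C5 bond order of 1.43. Set against the two ends of the path, C8-C5 has made 27% of its change in bond order, while C2-O4 has made 86% of its change in bond order. On average the two breaking bonds stand at 56% of their change in bond order, and the same structure has a synchronicity of 0.48 at the transition state. The path has a single stage.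

As for the look of the transition state, the blind forecast that the transition state would be late does not hold: this is a central transition state.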